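`C[C:5](=[O:9])[C:8](C(F)(F)F)=[C:3]=[O:10].C[C:6]#[C:7]C`

The bonds O9-C6 and C3-C7 have to be made in `C[C:5](=[O:9])[C:8](C(F)(F)F)=[C:3]=[O:10].C[C:6]#[C:7]C>>C[c:5]1[o:9][c:6](C)[c:7](C)[c:3](=[O:10])[c:8]1C(F)(F)F`. One reactant is `C[C:5](=[O:9])[C:8](C(F)(F)F)=[C:3]=[O:10]`, the other `C[C:6]#[C:7]C`, and the product is `C[c:5]1[o:9][c:6](C)[c:7](C)[c:3](=[O:10])[c:8]1C(F)(F)F`. The step drawn here, read from left to right, is a [4+2] cycloaddition of an alpha-oxoketene with an alkyne to a 4H-pyran-4-one.

What joins the two molecules? Two bonds form, and both run between the reactants: O9-C6 links the oxygen of the ketone carbonyl to one alkyne carbon, and C3-C7 links the ketene carbon to the other. Every atom of both reactants stands in the product. The product has a six-membered ring. Going round it one meets O9, C5, C8, C3, C7 and C6, and C6 is bonded back to O9. Four of these atoms come from the alpha-oxoketene and two from the alkyne.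

Which bonds inside the reactants change? Nothing breaks outright; the changes lie in the bond orders along the chain and across the alkyne. O9-C5, a double bond in the reactant, drops to a single bond. C8-C3 also drops to a single bond. C5-C8 rises to a double bond. C6-C7, drawn as a triple bond in the alkyne, drops to a double bond in the ring. C3-O10 is drawn as a double bond on both sides of the arrow, at the ketene carbon on the left and at the ring carbonyl on the right.

What does each reacting atom carry? C5 bears a methyl group and C8 bears the trifluoromethyl group. C3 carries no group of its own, just O10 and its bond to C8. C6 and C7 each bear one methyl group, so the alkyne is symmetric as drawn and its two carbons differ by their labels alone. In the product, the methyl groups on C5 and C6 stand on either side of the ring oxygen O9. The trifluoromethyl group on C8 stands between C5 and the carbonyl carbon C3, and the methyl group on C7 stands on the other side of C3.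

Where on the way from reactants to product does the saddle point lie? The calculation follows the path from that saddle point down to both ends, and the forming bonds O9-C6 and C3-C7 can be traced along it.

A bond's progress is the share made of its change in Wiberg bond order from end to end of the path; the energies, electronic, in the gas phase, at B3LYP-D3(BJ)/def2-SVP, count from the complex of the two partners. The step has a barrier of 20.2 kcal/mol and a reaction energy of -53.2 kcal/mol. At the saddle point O9-C6 measures 2.38 Å (bond order 0.10) and C3-C7 measures 1.88 Å (bond order 0.47).

On the mean the two forming bonds have come 27% of their way at the saddle point; the 286 steps of its class computed alike show a median of 24%, eight of ten between 15% and 27%: this step lies at the upper edge of that span, within a point of its end. Halved at the median of their reaction energies, -58.4 kcal/mol, these steps show a median of 23% at the saddle points of the more downhill half and of 25% in the other half: in this class the bonds have come less far at the saddle points of the more downhill steps; this step is of the less downhill half. Three classes, computed alike and ordered by their median reaction energies, each with that median and, behind it, the median of how far the bonds have come at its saddle points: this step's class, 286 steps: -58.4 kcal/mol, 24%; a transfer of two hydrogens from formic acid to an imine, drawn as one step, 84 steps: -19.2 kcal/mol, 50%; a loss of dinitrogen from a 2,5-disubstituted tetrazole to a nitrile imine, 278 steps: +19.6 kcal/mol, 68%.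

In 0 of every 100 steps of this step's class the bond that stands in O9-C6's place is further along at the saddle point than the one in C3-C7's, in 66 the other way round; in 34 the two are level or no call can be made; in this step C3-C7 is the further along. Within 9 points of the median of this step's class: there lie eight of ten or more of its steps, and so much a next step of the class has to allow for; less far the more downhill that next step is.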